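Exam question: trace the step `FC(F)(F)c1ccc[c:4]([C:9](=[O:7])[N-:3][Br:6])c1>>FC(F)(F)c1ccc[c:4]([N:3]=[C:9]=[O:7])c1.[Br-:6]` from the reactant end of its path to the product end, and state where the transition state lies, how high the barrier is and how the bond changes are spaced.

Answer: C4-N3 forms. C4-C9 breaks. N3-Br6 breaks. The step drawn here, read from left to right, is a Hofmann rearrangement of an N-haloamide anion to an isocyanate and a halide ion.

In the reactant `[O:7]=[C:9]([N-:3][Br:6])[c:4]1cccc(C(F)(F)F)c1`, the ring carbon C4 is bonded to the carbonyl carbon C9. C9 carries O7 and N3, and N3 carries Br6 and the formal negative charge. The ring is six-membered and bears a trifluoromethyl group, which stays on the same ring carbon on both sides of the arrow.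

The products are `[O:7]=[C:9]=[N:3][c:4]1cccc(C(F)(F)F)c1` and `[Br-:6]`. In the neutral molecule C4 is bonded to N3, and C9 stands between N3 and O7 with no bond to the ring. C9-N3 rises to a double bond. Br6 is bonded to nothing and stands as a bromide ion with the negative charge. One anion thus gives one neutral molecule and one anion. N3 stands in C4-N3 and N3-Br6, and C4 stands in C4-N3 and C4-C9, so two atoms each take part in two of the three changes.

What remains open is how these changes are spaced along the path and how high the path climbs. The path has a single stage. As a convention, unless something else is named, an energy here is an electronic energy at B3LYP-D3(BJ)/ma-def2-SVP (with p functions on hydrogen) in a conductor-like polarizable continuum model of water, and a barrier is counted from the minimum at the reactant end of the path; the geometries were optimised in that medium too. By bond order is meant the Wiberg bond order in the IAO basis.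

What do N3-Br6, C4-N3 and C4-C9 look like at a point on the climb? At 26% of the stretch of the path in which the bonds change the electronic energy at B3LYP-D3(BJ)/ma-def2-SVP (with p functions on hydrogen) in a conductor-like polarizable continuum model of water is 11.9 kcal/mol above the minimum at the reactant end of the path, with C4-N3 at 2.15 Å (bond order 0.13), C4-C9 at 1.56 Å (0.83), N3-Br6 at 2.32 Å (0.67).

Where does the transition state lie? The transition state lies at 43% of the stretch of the path in which the bonds change.

How high is the barrier? The calculation finds a barrier in electronic energy above the minimum at the reactant end of the path at B3LYP-D3(BJ)/ma-def2-SVP (with p functions on hydrogen) in a conductor-like polarizable continuum model of water that comes to 16.9 kcal/mol. Beside it stands a barrier in electronic energy above the minimum at the reactant end of the path at ωB97M-V/def2-TZVP//B3LYP-D3(BJ)/ma-def2-SVP (with p functions on hydrogen) in a conductor-like polarizable continuum model of water that comes to 20.9 kcal/mol.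

How far have the three bonds come at that point? The three forming and breaking bonds have made 44% of their change in bond order at the transition state, on average: by that measure (under 40% early, over 60% late) it is central; where it lies on the way, in per cent of the stretch, is another measure.

Do the bonds change together or one after the other? Along the path N3-Br6 changes before C4-N3, and along the path C4-C9 lags behind N3-Br6.

At what point of the stretch is each bond half changed? N3-Br6 is half changed at 36% of the stretch of the path in which the bonds change, C4-N3 is half changed at 52% of that stretch, and C4-C9 is half changed at 53% of that stretch.

The atoms to look at now are C4, C9, N3 and Br6. At 99% of the stretch of the path in which the bonds change the electronic energy at B3LYP-D3(BJ)/ma-def2-SVP (with p functions on hydrogen) in a conductor-like polarizable continuum model of water is 24.3 kcal/mol below the minimum at the reactant end of the path, with C4-N3 at 1.43 Å (bond order 0.96), C4-C9 at 2.14 Å (0.05), N3-Br6 at 3.07 Å (0.01). The point at 99% of that stretch is not the path's end: its energy stands 18.6 kcal/mol above the minimum at the product end of the path. The step as a whole comes to a reaction energy of -42.9 kcal/mol in electronic energy between the minima at the two ends of the path at B3LYP-D3(BJ)/ma-def2-SVP (with p functions on hydrogen) in a conductor-like polarizable continuum model of water.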